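The bonds to make and break come straight off the drawing, `C/[N:1]=[CH:3]/[N-:2][N+:7]#[C:5]c1cccc([N+](=O)[O-])c1>>C[n:1]1[cH:3][n:2][n:7][c:5]1-c1cccc([N+](=O)[O-])c1`: C5-N1 forms, and the step as drawn breaks no bond outright. The step drawn here, read from left to right, is a ring closure of an N-imidoyl nitrile imine to a 4H-1,2,4-triazole.

Reading it as a synthetic chemist, I start with what sits where. N1 carries the methyl group and C5 carries the nitrophenyl ring. The chain runs from N1 through C3, N2 and N7 to C5, with a formal minus charge on N2 and a formal plus charge on N7. On the left, C5-N7 is drawn as a triple bond, C3-N1 as a double bond and N2-C3 as a single bond. On the right, all three stand in the new ring. The product has a five-membered ring of three nitrogens and two carbons, with the nitrophenyl group attached to it.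

Anyone planning this ring closure has three plain questions. How high is the barrier to closing C5-N1? How much energy comes out over the whole step? How far do those numbers differ from one level to another?

The saddle point and the minima on both sides were optimised at B3LYP-D3(BJ)/def2-SVP, and the other two levels are single points on those structures. Unless the sentence names something else, read every energy as electronic energy at B3LYP-D3(BJ)/def2-SVP in the gas phase and every barrier as measured from the reactant at its lowest located minimum. For the climb to the saddle point, the calculation gives a 5.4 kcal/mol barrier at B3LYP-D3(BJ)/def2-SVP in the gas phase, in electronic energy, above the reactant at its lowest located minimum. The next single point gives a 5.6 kcal/mol barrier at PBE0-D3(BJ)/def2-SVP//B3LYP-D3(BJ)/def2-SVP in the gas phase, in electronic energy, above the reactant at its lowest located minimum. The third level, with another functional and another basis set, gives a 6.6 kcal/mol barrier at M06-2X/def2-TZVP//B3LYP-D3(BJ)/def2-SVP in the gas phase, in electronic energy, above the reactant at its lowest located minimum.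

Now the product end of the step. The optimised structures give a reaction energy of -54.4 kcal/mol at B3LYP-D3(BJ)/def2-SVP in the gas phase, in electronic energy, between the reactant and the product, each at its lowest located minimum. The next single point gives a reaction energy of -60.1 kcal/mol at PBE0-D3(BJ)/def2-SVP//B3LYP-D3(BJ)/def2-SVP in the gas phase, in electronic energy, between the reactant and the product, each at its lowest located minimum. The third level gives a reaction energy of -59.0 kcal/mol at M06-2X/def2-TZVP//B3LYP-D3(BJ)/def2-SVP in the gas phase, in electronic energy, between the reactant and the product, each at its lowest located minimum.

Back to the barrier, with the levels in the same order. Set against B3LYP-D3(BJ)/def2-SVP, PBE0-D3(BJ)/def2-SVP//B3LYP-D3(BJ)/def2-SVP moves the barrier, counted from the reactant at its lowest located minimum, by 0.2 kcal/mol: the two values count as about the same; both barriers are in electronic energy in the gas phase. For the third level, set against B3LYP-D3(BJ)/def2-SVP, M06-2X/def2-TZVP//B3LYP-D3(BJ)/def2-SVP raises the barrier, counted from the reactant at its lowest located minimum, by 1.2 kcal/mol; both barriers are in electronic energy in the gas phase.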